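The question is which bonds change in this step, and how the barrier of the step is corrected.

In `Clc1cccc(C[S:7][O:3][CH2:8][C:9]#[CH:2])c1>>Clc1cccc(C[S@:7]([CH:2]=[C:9]=[CH2:8])=[O:3])c1`, sulfur S7 carries a benzyl group whose benzene ring bears a chlorine meta to the benzylic methylene, and S7 is singly bonded to O3, the oxygen that carries the propargylic chain. As drawn, from left to right, this step is a [2,3]-sigmatropic rearrangement of a propargylic sulfenate to an allenyl sulfoxide.

The reactant links its five reacting atoms in an open chain: S7, O3, C8, C9, C2. C8 is a methylene carbon with two hydrogens, bonded to O3 on one side and to C9 on the other. C9 bears no hydrogen and is joined by a triple bond to C2, the terminal alkyne carbon, which bears one hydrogen. S7 has two neighbours in the reactant, the benzylic carbon and O3, and it has no bond to C2. The benzylic methylene and the chlorinated benzene ring stand unchanged on both sides of the arrow.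

One bond forms and one breaks. C2-S7 forms, which joins the alkyne end of the chain to sulfur. C8-O3 breaks, which parts the oxygen from the methylene carbon. Three further bonds change their order. O3-S7 rises to a double bond, and C9-C8 rises to a double bond. C2-C9 is a triple bond in the reactant and a double bond in the product. At the saddle point the reacting atoms form a ring of five atoms.

The product is a sulfoxide with an allenyl group on sulfur: C2 now bears S7 and its one hydrogen, C9 is the central allene carbon, and C8 is the terminal methylene. S7 is drawn with a defined configuration.

Counted from the reactant at its lowest located minimum; in this class one molecule passes through the saddle point; all at B3LYP-D3(BJ)/def2-SVP in the gas phase, the geometries and harmonic frequencies too. The energy that vibrations keep at absolute zero, the zero-point energy, differs between starting point and saddle point: that difference is added. 21.8 kcal/mol in electronic energy, 20.3 kcal/mol with zero-point energy: a correction of -1.5 kcal/mol. 66 reactions counted for the class: a median correction of -1.5 kcal/mol, four in five between -1.8 kcal/mol and -1.3 kcal/mol. Among these reactions a correction of -1.5 kcal/mol brought the electronic barrier to the one with zero-point energy, within a margin of 0.3 kcal/mol, in at least four cases in five. 21.8 kcal/mol less 1.5 kcal/mol leaves 20.3 kcal/mol; computed: 20.3 kcal/mol; the gap, 0.0 kcal/mol, lies inside the margin.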